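`COC[C@H:3]1C[NH:4]1`

A: Begin with what both reactions share. Each reactant is an aziridine, a ring of three atoms, and in each a hydrogen moves from the ring carbon C3 to the neighbouring ring nitrogen N4. C3-H3 breaks and N4-H3 forms. The drawn product carries a formal negative charge on C3 and a formal positive charge on N4. The three reacting atoms C3, H3 and N4 close a ring of three at the saddle point.

B: And what is changed?

A: Only the group on C3. One member is `COC[C@H:3]1C[NH:4]1`, with a methoxymethyl group, going to `COC[C-]1C[NH2+]1`. The other is `N#C[C@H]1CN1`, with a cyano group, going to `N#C[C-]1C[NH2+]1`.

B: That puts the change directly on an atom that gives up a bond, and on the atom drawn with the negative charge in the product. How high is the barrier in each? Does the exchange of groups move it? Does the saddle point shift along the path?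

A: A convention before any energy: unless something else is named, an energy here is an electronic energy at ωB97M-V/def2-TZVP on geometries from B3LYP-D3(BJ)/def2-SVP in the gas phase, and a barrier is counted from the minimum at the reactant end of the path. At this level, the barrier for the methoxymethyl member, 63.6 kcal/mol, and that for the cyano member, 62.7 kcal/mol, are about the same.

B: Put as a gap?

A: The calculation finds that the barrier of the cyano member and that of the methoxymethyl member lie 0.9 kcal/mol apart, which counts as about the same.

B: Now the saddle points. The group stands on C3. I ask about C3-H3 at the start, then N4-H3.

A: For the methoxymethyl member the optimised geometry has 1.19 Å for N4-H3 and 1.37 Å for C3-H3 at the transition state of the methoxymethyl member. For the cyano member it has 1.21 Å for N4-H3 and 1.35 Å for C3-H3 at the transition state of the cyano member.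

B: Where along the path does that place them?

A: According to the calculation, the transition state is central in both members.

B: What about charge on the reacting atoms? C3 is the one I care about.

A: A word on terms: by bond order is meant the Wiberg bond order in the IAO basis, by charge the IAO charge, at B3LYP-D3(BJ)/def2-SVP. At this level, the two members are about the same in the N4-H3 distance, the C3-H3 distance and the charge on C3, all at the transition state.

B: And the moving hydrogen itself?

A: The analysis puts 0.26 e on H3 at the transition state of the methoxymethyl member and 0.28 e on H3 at the transition state of the cyano member.

B: Then the receiving nitrogen, one atom away from the varied group.

A: On that atom the calculation finds that the charge on N4 at the transition state of the cyano member, -0.37 e, is more positive than that at the transition state of the methoxymethyl member, -0.40 e.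

B: Does the barrier look any different at the level of the geometries?

A: There the calculation gives a barrier of 64.0 kcal/mol in electronic energy above the minimum at the reactant end of the path at B3LYP-D3(BJ)/def2-SVP in the gas phase for the methoxymethyl member and a barrier of 61.7 kcal/mol at B3LYP-D3(BJ)/def2-SVP for the cyano member.

B: One thing remains. Where does each step end, with the charges separated on C3 and N4?

A: At the end of the path, as this level has it, the reaction energy in electronic energy between the minima at the two ends of the path at ωB97M-V/def2-TZVP//B3LYP-D3(BJ)/def2-SVP in the gas phase for the cyano member, 41.4 kcal/mol, is lower than that for the methoxymethyl member, 46.5 kcal/mol.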